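What does somebody mean by "the barrier" of this step, when several numbers can be quoted for it?

Start with the bonds, in the step as drawn: `CC(=O)c1ccc(S[C:5]([O:2][CH2:3][CH:9]=[CH2:7])=[S:8])cc1>>CC(=O)c1ccc(S[C:5](=[O:2])[S:8][CH2:7][CH:9]=[CH2:3])cc1`. S8-C7 forms and O2-C3 breaks. C5-O2 rises to a double bond and S8-C5 drops to a single bond. In the three-carbon chain, C3-C9 rises to a double bond and C9-C7 drops to a single bond. The step drawn here, read from left to right, is a concerted [3,3] rearrangement of an O-allylic thiono compound to the S-allylic thiolo compound. At the saddle point the reacting atoms form a ring of six atoms, in a boat shape.

That saddle point can carry several numbers. How high does it stand? Does its height change with the kind of energy we quote? And from which point do we count?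

We need a convention for the answer: unless something else is named, an energy here is an electronic energy at ωB97M-V/def2-TZVP on geometries from B3LYP-D3(BJ)/def2-SVP in the gas phase, and a barrier is counted from the reactant at its lowest located minimum. The calculation gives a barrier of 31.3 kcal/mol in electronic energy above the reactant at its lowest located minimum at ωB97M-V/def2-TZVP//B3LYP-D3(BJ)/def2-SVP in the gas phase. Everything else in this answer is placed beside that figure.

Zero-point energy is the vibrational energy that a molecule keeps even in its lowest vibrational state. It is the next term to bring in, and going from electronic energy to electronic energy with zero-point energy at B3LYP-D3(BJ)/def2-SVP in the gas phase lowers the barrier, counted from the reactant at its lowest located minimum, by 1.3 kcal/mol. That leaves a barrier of 30.0 kcal/mol in electronic energy with zero-point energy above the reactant at its lowest located minimum at ωB97M-V/def2-TZVP//B3LYP-D3(BJ)/def2-SVP in the gas phase.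

Enthalpy is next, and here we have a barrier of 29.8 kcal/mol in enthalpy above the reactant at its lowest located minimum at ωB97M-V/def2-TZVP//B3LYP-D3(BJ)/def2-SVP in the gas phase.

Free energy comes after that. Going from electronic energy to free energy (harmonic, 1 atm) at B3LYP-D3(BJ)/def2-SVP in the gas phase lowers the barrier, counted from the reactant at its lowest located minimum, by 1.4 kcal/mol. With every mode treated as harmonic, the step has a barrier of 29.9 kcal/mol in free energy (harmonic, 1 atm) above the reactant at its lowest located minimum at ωB97M-V/def2-TZVP//B3LYP-D3(BJ)/def2-SVP in the gas phase. Treating the low modes after Grimme gives a barrier of 30.2 kcal/mol in free energy (low modes after Grimme, 1 atm) above the reactant at its lowest located minimum at ωB97M-V/def2-TZVP//B3LYP-D3(BJ)/def2-SVP in the gas phase.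

The standard state is one more choice to name. For the low modes after Grimme, the other standard state brings a barrier of 30.2 kcal/mol in free energy (low modes after Grimme, 1 M) above the reactant at its lowest located minimum at ωB97M-V/def2-TZVP//B3LYP-D3(BJ)/def2-SVP in the gas phase. The harmonic treatment there brings a barrier of 29.9 kcal/mol in free energy (harmonic, 1 M) above the reactant at its lowest located minimum at ωB97M-V/def2-TZVP//B3LYP-D3(BJ)/def2-SVP in the gas phase.

Now the starting point of the count. Every barrier so far shares its zero with the first one. The minimum at the reactant end of the path is a starting point of its own, and from it we get a barrier of 30.0 kcal/mol in electronic energy above the minimum at the reactant end of the path at ωB97M-V/def2-TZVP//B3LYP-D3(BJ)/def2-SVP in the gas phase.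

Where does the step lead?

The step shows a reaction energy of -13.8 kcal/mol in electronic energy between the minima at the two ends of the path at B3LYP-D3(BJ)/def2-SVP in the gas phase. It also shows a reaction energy of -14.8 kcal/mol in electronic energy between the minima at the two ends of the path at ωB97M-V/def2-TZVP//B3LYP-D3(BJ)/def2-SVP in the gas phase.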